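What bonds change in the step `CC[C:4]#[N+:7][CH2-:5].CC(=O)O[CH:8]=[CH2:9]>>CC[C:4]1=[N:7][CH2:5][C@@H:8](OC(C)=O)[CH2:9]1`, and what barrier does the calculation give for it?

An ethyl group sits on C4 of the nitrile ylide, and C4 is joined by a triple bond to N7, which carries a formal positive charge. N7 also bears C5, a methylene end with a formal negative charge. The alkene is vinyl acetate: C8 carries one hydrogen and the acetate oxygen, and C9 is its terminal methylene, joined to C8 by a double bond. The step drawn here, read from left to right, is a 1,3-dipolar cycloaddition of a nitrile ylide to an alkene. C4 and C5 are the two carbons of the ylide that react. C4-C9 forms and C5-C8 forms, while C9-C8 drops to a single bond. The product has a new five-membered ring of C4, N7, C5, C8 and C9. Its carbon-nitrogen double bond stands in place of the triple bond, both formal charges are gone, and C8 is now a stereocentre, drawn with one configuration.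

The geometries come from B3LYP-D3(BJ)/def2-SVP; the barriers, electronic energies in the gas phase, count from the separated molecules. The barrier of this step: 3.1 kcal/mol at B3LYP-D3(BJ)/def2-SVP; 4.7 kcal/mol at B3LYP-D3(BJ)/def2-TZVP; the move, +1.6 kcal/mol. Among the 250 steps of its class computed alike the median move is +1.9 kcal/mol; between +1.4 kcal/mol and +2.6 kcal/mol lie eight of ten: this step lies inside that span. On a next step computed alike the B3LYP-D3(BJ)/def2-SVP barrier and the class's median together estimate the barrier that B3LYP-D3(BJ)/def2-TZVP would give, allowance 0.7 kcal/mol: no fewer than eight of ten counted steps lay within the allowance. If nothing is added, this step's barrier at B3LYP-D3(BJ)/def2-SVP is 1.6 kcal/mol off the one at B3LYP-D3(BJ)/def2-TZVP; the sum comes to 5.0 kcal/mol with the median, 0.3 kcal/mol away: within the allowance. This step is itself among the 250 steps counted.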